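Looking at `C1CC1[CH:9]=[O+:7][BH3-:1]>>C1CC1[CH2:9][O:7][BH2:1]`, the forecaster pictured one hydride on boron going over to C9.

As drawn, from left to right, this step is a hydride shift from boron to carbon in the Lewis adduct of a borane and a carbonyl compound.

I take the drawing as it stands. On the left, B1 carries H1 and two further hydrogens, and it bears a formal minus charge. O7 bears a formal plus charge, and it is joined to B1 and doubly bonded to C9. C9 carries one hydrogen and a cyclopropyl group. On the right, C9 holds the former H1 as well. O7 is a neutral oxygen between C9 and B1. Boron keeps two hydrogens and has no formal charge. So H1-C9 forms and B1-H1 breaks. C9-O7 drops to a single bond.

Now the reasoning from the structures alone. The forecaster reasoned that the hydrogen must bridge boron and carbon across a short oxygen linkage. It judged that this bridging would cost energy. The forecaster expected a strong driving force on the other side. The carbonyl carbon should be positively polarized beside a hydridic hydrogen, and the product should gain a strong boron-oxygen bond and a saturated carbon. The forecaster reasoned that the cyclopropyl group should raise the barrier a little by easing the positive character at C9. The forecaster expected that effect to be small. The forecaster guessed a single figure for the barrier.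

The forecaster reasoned that so strong a driving force should bring the transition state early. B1-H1 would be only somewhat stretched at that point, and H1-C9 would still be long, well beyond a normal carbon-hydrogen bond. The forecaster guessed a figure for each of these two distances.

I turn to the calculation, and I fix the terms before any energy. Barriers are counted from the reactant at its lowest located minimum; unless something else is named they are given in enthalpy, in the gas phase, at ωB97M-V/def2-TZVP//B3LYP-D3(BJ)/def2-SVP.

For the whole step I take a -31.9 kcal/mol reaction energy in enthalpy between the separate, relaxed molecules of the two sides at ωB97M-V/def2-TZVP//B3LYP-D3(BJ)/def2-SVP in the gas phase.

I commit to the top of the path next. The calculation gives a barrier of 13.2 kcal/mol in enthalpy above the reactant at its lowest located minimum at ωB97M-V/def2-TZVP//B3LYP-D3(BJ)/def2-SVP in the gas phase. The blind forecast of 14.0 kcal/mol for the barrier in enthalpy above the reactant at its lowest located minimum at ωB97M-V/def2-TZVP//B3LYP-D3(BJ)/def2-SVP in the gas phase came out 0.8 kcal/mol too high, which counts as a hit.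

Now the geometry, one distance at a time. The boron side starts from a B1-H1 distance of 1.23 Å at the reactant end of the path. Next comes a B1-H1 distance of 1.25 Å at the transition state. The forecast of 1.35 Å for B1-H1 came out 0.10 Å too long, which counts as a hit.

I cross to the carbon side. The optimised structure has an H1-C9 distance of 1.97 Å. The forecast of 1.45 Å for H1-C9 came out 0.52 Å too short. I note an H1-C9 distance of 1.10 Å at the product end of the path.

I want the electrons too, so I fix the yardstick. By bond order is meant the Wiberg bond order in the IAO basis, by charge the IAO charge, at B3LYP-D3(BJ)/def2-SVP.

I check the travelling hydrogen and its boron. The reactant holds a charge of -0.06 e on H1 at the reactant end of the path and a charge of -0.25 e on B1. The transition state holds a charge of -0.01 e on H1 at the transition state and a charge of -0.19 e on B1.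

How does the path run? Along the path the bonds change in one stage.

I read the two bonds of the hydrogen's passage: H1-C9 with a bond order of 0.10 at the transition state and B1-H1 with a bond order of 0.83. Around O7 I find C9-O7 with a bond order of 1.42 and B1-O7 with a bond order of 0.60.

How far has each bond come? H1-C9 stands at 10% of its change in bond order. B1-H1 stands at 16% of its change in bond order. On average the two forming and breaking bonds stand at 13% of their change in bond order. The blind forecast that the transition state would be early holds: this is an early transition state.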